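Which bonds change in this step, and what stands on each side of the arrow?

Look at what sits around the reacting atoms in `CC(C)(C1OCCO1)[c:8]1[n:3][s:4][c:7](=O)[o:5]1>>CC(C)(C1OCCO1)[C:8]#[N+:3][S-:4].O=[C:7]=[O:5]`: C8 carries a carbon with two methyl groups and a dioxolane ring, attached through the ring carbon between its two oxygens, and C7 carries an exocyclic carbonyl oxygen. The step drawn here, read from left to right, is a loss of carbon dioxide from a 1,3,4-oxathiazol-2-one to a nitrile sulfide.

The molecule on the left holds two five-membered rings, the dioxolane and the ring that reacts. The reacting ring runs from C8 through N3, S4 and C7 to O5, and O5 is bonded to C8 as well.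

The right side has two molecules. One is the nitrile sulfide `CC(C)([C:8]#[N+:3][S-:4])C1OCCO1`, in which N3 carries a formal positive charge and S4, bonded to N3 alone, carries a formal negative charge. The other is carbon dioxide, `O=[C:7]=[O:5]`, with C7 double-bonded to O5 and to the carbonyl oxygen.

Two bonds break: C8-O5 and S4-C7. No new bond joins atoms that were apart on the left. C8-N3 is drawn as a triple bond on the right, and C7-O5 rises to a double bond.

Both levels are run on one set of geometries, from B3LYP-D3(BJ)/def2-SVP; electronic energies in the gas phase are used throughout; each reaction energy is taken between the separate, relaxed molecules of the two sides. The reaction energy of this step is 15.7 kcal/mol at M06-2X/def2-TZVP, 20.1 kcal/mol at ωB97M-V/def2-TZVP; that is a shift of +4.4 kcal/mol. In this class, with 261 steps counted, shifts run from +4.4 kcal/mol to +5.0 kcal/mol in eight cases of ten, with a median of +4.7 kcal/mol; this step is among those counted and lies at the lower end of that span. As to a further step of the class, add 4.7 kcal/mol to its reaction energy at M06-2X/def2-TZVP to estimate the one at ωB97M-V/def2-TZVP; 0.3 kcal/mol is the margin, as far as that span reaches from the median; such a margin covers the move from one level to the other and says nothing of the error left at the second. On this step: 15.7 kcal/mol plus 4.7 kcal/mol gives 20.4 kcal/mol; the value computed at ωB97M-V/def2-TZVP is 20.1 kcal/mol; the two values lie 0.3 kcal/mol apart, inside the margin.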